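The bonds to make and break, in `COc1ccc([C:3]#[N+:2][N-:7]C)cc1.Cl[C:8]#[CH:4]>>COc1ccc(-[c:3]2[n:2][n:7](C)[cH:4][c:8]2Cl)cc1`: C3-C8 forms, N7-C4 forms, and the drawing shows no bond breaking outright. The molecule with the aryl group is neutral overall, with separated formal charges along a three-atom chain. C3, N2 and N7 stand in a row, C3 is triple-bonded to N2, N2 carries a formal plus and N7 a formal minus. C3 bears a phenyl ring with a methoxy group para to the point of attachment. N7 bears a methyl group. The other molecule is chloroethyne, a two-carbon alkyne. Its C8 carries the chlorine, its C4 carries a hydrogen, and the two carbons share a triple bond. The product is a pyrazole: a new five-membered ring with its two nitrogens adjacent. C3-N2 and C8-C4, each triple in the starting molecules, stand as ring bonds there, and the formal charges on N2 and N7 are gone. On the ring, C3 carries the aryl group, C8 the chlorine, C4 the hydrogen and N7 the methyl group, with N2 bare.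

The numbers of 31 reactions of our own computing, each, as drawn, a 1,3-dipolar cycloaddition of a nitrile imine to an alkyne, stand together on a card (a summary in numbers, counted over reactions of one class) of this reaction's class; these reactions all pair a nitrile imine with a terminal alkyne; the card takes, of each reaction, the path that bonds the substituted carbon of the alkyne to the carbon end of the dipole. At ωB97M-V/def2-TZVP//B3LYP-D3(BJ)/def2-SVP in the gas phase, all energies are electronic; a barrier counts from the complex of the two partners. The barriers on the card centre on a median of 12.0 kcal/mol and, for eight of ten, stay between 9.3 kcal/mol and 14.0 kcal/mol. Tried on its own members, each left out in turn, the median of the others misses the calculated barrier by 1.7 kcal/mol on the mean; 65% of these estimates lie within two kcal/mol. For this reaction the estimate, the median of the other members, is 11.9 kcal/mol. This reaction's barrier from the calculation itself is 12.0 kcal/mol. Against the card's middle eight tenths this barrier lies inside the span. At 0.1 kcal/mol too low, the estimate's miss is smaller than the card's mean error of 1.7 kcal/mol. At the saddle point, C3-C8 measures 2.32 Å to 2.47 Å in eight of ten of the card's reactions, 2.37 Å by the card's estimate and 2.42 Å in the calculation; N7-C4 measures 2.27 Å to 2.48 Å in eight of ten of the card's reactions, 2.39 Å by the card's estimate and 2.40 Å in the calculation.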